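The forecaster thought about the hydrogens before anything else. Here is what it saw: `[CH3:5][OH:4].c1ccc(/[N:9]=[CH:7]/c2ccco2)cc1>>[CH2:5]=[O:4].c1ccc([NH:9][CH2:7]c2ccco2)cc1`. The step drawn here, read from left to right, is an uncatalysed transfer of two hydrogens from an alcohol to an imine. I name the two molecules now, partner A is `[CH3:5][OH:4]`, which bears H4, O4, C5 and H5, and partner B is `[CH:7](=[N:9]\c1ccccc1)/c1ccco1`, which bears C7 and N9.

I read the drawing myself before anything else. C5 bears O4, and O4 bears H4. C5 also bears H5 and two further hydrogens, so partner A has a single carbon. Partner B has C7 double-bonded to N9. C7 bears one hydrogen and a furan ring, a five-membered ring with one oxygen. N9 bears a phenyl ring.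

Now the changes. Four bonds are marked. H5-C5 and O4-H4 break. H5-C7 and H4-N9 form. C5-O4 rises to a double bond. C7-N9 drops to a single bond. I fix that picture and move on. The drawing gives me the ends of the path. It gives me neither the top of the path nor the shape of the structure there.

So I follow the forecaster through those two questions. The forecaster reasoned that oxidising the alcohol costs energy and that reducing the imine pays back only part of it. It concluded that the step should be close to thermoneutral. It expected the transition state to sit near the middle of the path. The forecaster judged the alcohol a poor hydride donor because C5 bears no stabilising substituent. It thought the furyl group on C7 should make the hydride step costlier. The forecaster reasoned that the phenyl group on N9 lowers the basicity of that nitrogen. It expected little help for the proton from that side. It expected both moving hydrogens to be roughly midway at the transition state. The forecaster assumed that two bonds break at once with no solvent or catalyst to relieve charge separation. It expected that to show in the barrier. The forecaster guessed one value for the barrier and one length each for H4-N9 and H5-C5.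

That closes the forecast. I turn to the calculation and take one thing at a time.

I begin with the orbitals of the separate partners. Between them, the gap from the HOMO of partner A to the LUMO of partner B at B3LYP-D3(BJ)/def2-SVP, 5.5 eV, is smaller than the gap from the HOMO of partner B to the LUMO of partner A at B3LYP-D3(BJ)/def2-SVP, 7.4 eV. I note that and go to the saddle point. The calculation finds a single imaginary frequency of 940i cm-1. I ask which bonds carry that motion. Of the stretching of the four forming and breaking bonds in the imaginary mode, H5-C7 makes up 41%. Of the stretching of the four forming and breaking bonds in the imaginary mode, H4-N9 makes up 7%.

Now the geometry, bond by bond. I take H4-N9 now. The product end of the path has H4-N9 at 1.02 Å at the product end of the path. The transition state has H4-N9 at 1.10 Å at the transition state. The forecast of 1.30 Å for H4-N9 was 0.20 Å too long.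

H5-C5 is my next bond. The reactant end of the path has H5-C5 at 1.11 Å at the reactant end of the path. The transition state has H5-C5 at 1.29 Å at the transition state. The forecast of 1.35 Å for H5-C5 was 0.06 Å too long, which counts as a hit.

Two bonds remain, and I settle them quickly. For the hydroxyl bond, the reactant end of the path has O4-H4 at 0.99 Å at the reactant end of the path. The transition state has O4-H4 at 1.46 Å at the transition state. The new carbon-hydrogen contact stands at H5-C7 at 1.51 Å.

Lengths alone leave me unsure how far each bond has travelled, so I want a second measure. The bond orders are of Wiberg's kind, in the IAO basis and the charges are IAO charges, at B3LYP-D3(BJ)/def2-SVP. I compare the two breaking bonds. The bond order of H5-C5 at the transition state, 0.56, is larger than that of O4-H4, 0.22. I compare the two forming bonds. The bond order of H4-N9 at the transition state, 0.67, is larger than that of H5-C7, 0.35.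

Now I count progress, one hydrogen at a time. For H4, O4-H4 has covered 75% of the way to its product bond order at the transition state, and H4-N9 has covered 74% of the way to its product bond order. For H5, H5-C5 has covered 41% of the way to its product bond order, and H5-C7 has covered 37% of the way to its product bond order. The forecaster expected both hydrogens to be roughly midway, but H4 is further along than that. Over the whole set, the four forming and breaking bonds have made 57% of their change in bond order on average. On where the saddle point lies along the path, the blind forecast that the transition state would be central holds: the saddle point is central. Along the path the bonds change in one stage.

One question is left, and it is the height. Unless something else is named, an energy here is an electronic energy at ωB97M-V/def2-TZVP on geometries from B3LYP-D3(BJ)/def2-SVP in the gas phase, and a barrier is counted from the complex of the two partners. I take the two ends of the path, and the calculation gives a reaction energy of 3.4 kcal/mol in electronic energy between the minima at the two ends of the path at ωB97M-V/def2-TZVP//B3LYP-D3(BJ)/def2-SVP in the gas phase. The climb to the saddle point comes out as a barrier of 39.4 kcal/mol in electronic energy above the complex of the two partners at ωB97M-V/def2-TZVP//B3LYP-D3(BJ)/def2-SVP in the gas phase. The blind forecast of 36.0 kcal/mol for the barrier in electronic energy above the complex of the two partners at ωB97M-V/def2-TZVP//B3LYP-D3(BJ)/def2-SVP in the gas phase was 3.4 kcal/mol too low.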